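`FC(F)[C:1]#[N+:10][CH-:2][C:4]1=[C:8]([CH3:9])CCC1`

The bond to make is H9-C1 and the bond to break is H9-C9, in the reaction `FC(F)[C:1]#[N+:10][CH-:2][C:4]1=[C:8]([CH3:9])CCC1>>FC(F)/[CH:1]=[N:10]/[CH:2]=[C:4]1/CCC[C:8]1=[CH2:9]`. The step drawn here, read from left to right, is a [1,6] shift of hydrogen from a methyl group, cis to the dipole on the far carbon of the vinyl group, to the nitrile carbon of a C-vinyl nitrile ylide, giving a 2-azatriene.

The reactant carries two formal charges, plus on N10 and minus on C2. N10 stands between C2 and C1 and is triply bonded to C1, and C1 bears a difluoromethyl group. C2 bears one hydrogen and is joined to C4. C4 and C8 are the two doubly bonded carbons of a five-membered carbon ring, with a chain of three methylene groups linking them round the other side. C8 bears the methyl carbon C9, and H9 is one of the three hydrogens on C9. The product has no formal charges. In it, C1 holds the former H9, the difluoromethyl group and a double bond to N10. C4-C2 rises to a double bond, and C9-C8 rises to a double bond, which makes C9 a terminal methylene end on the ring. C8-C4 drops to a single bond.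

Gas phase, electronic energies, barriers from the reactant at its lowest located minimum; the geometries come from B3LYP-D3(BJ)/def2-SVP. This step's barrier is 15.0 kcal/mol at B3LYP-D3(BJ)/def2-SVP and 16.7 kcal/mol at B3LYP-D3(BJ)/def2-TZVP: it moves by +1.7 kcal/mol. In its class 166 steps are computed alike, median move +1.4 kcal/mol; between +1.1 kcal/mol and +1.7 kcal/mol fall eight of ten moves: this step lies at the upper edge of that span. The class's median added to the barrier at B3LYP-D3(BJ)/def2-SVP estimates the barrier at B3LYP-D3(BJ)/def2-TZVP for a next step computed alike, 0.3 kcal/mol being the allowance: the sum lay that near in eight of ten or more of the steps counted. Before anything is added, this step's two barriers stand 1.7 kcal/mol apart; the class's median added gives a sum of 16.4 kcal/mol, 0.3 kcal/mol away: within the allowance. None of the 166 steps counted is this step.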